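Start with what is drawn. In `C=C[C:6]#[N+:4][O-:2]` the carbon C6 carries a vinyl group on one side and is triply bonded to N4 on the other; N4 bears the formal positive charge and O2 the negative one. In `COC(=O)[C:9](F)=[CH2:7]` the alkene carbon C9 carries a fluorine and a methyl ester group, while C7 is a plain methylene end. The product `C=C[C:6]1=[N:4][O:2][C@@:9](F)(C(=O)OC)[CH2:7]1` is a five-membered ring as drawn, with fluorine and ester still on C9 and the vinyl group still on C6.

Reading one side against the other, C6-C7 forms and O2-C9 forms. C6-N4 drops to a double bond, and C7-C9 drops to a single bond. At the saddle point the reacting atoms form a ring of five atoms, with the ester carbonyl group s-cis to the reacting C7-C9 double bond. The saddle point and the minima on both sides were optimised at B3LYP-D3(BJ)/def2-SVP in the gas phase; every other level named below is a single point on those structures.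

A synthetic chemist who picks up a barrier from a paper gets a barrier at some level. How high is the climb here, and how far does the number differ when the level is changed? What does the dispersion term contribute?

A word on bookkeeping comes before any energy: barriers are counted from the separated molecules; unless something else is named they are given in electronic energy, in the gas phase, at B3LYP-D3(BJ)/def2-SVP.

The shifts come ahead of the barriers. With the dispersion term looked at by itself, at B3LYP-D3(BJ)/def2-SVP, in electronic energy, the D3(BJ) dispersion term lowers the barrier, counted from the separated molecules, by 6.4 kcal/mol. For the other basis set, in electronic energy in the gas phase, the change from B3LYP-D3(BJ)/def2-SVP to B3LYP/6-31G(d)//B3LYP-D3(BJ)/def2-SVP raises the barrier, counted from the separated molecules, by 5.5 kcal/mol (this shift includes the effect of dropping the dispersion correction).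

Now the barriers themselves. For this cycloaddition, the barrier in electronic energy above the separated molecules in the gas phase, always with the saddle point and the minima on both sides as optimised at B3LYP-D3(BJ)/def2-SVP, comes to 5.8 kcal/mol at B3LYP-D3(BJ)/def2-SVP, 11.3 kcal/mol at B3LYP/6-31G(d) and 12.2 kcal/mol at B3LYP/def2-SVP.

That leaves the question of what the ring closure gives back. The geometry's own level yields a -47.8 kcal/mol reaction energy in electronic energy between the separate, relaxed molecules of the two sides at B3LYP-D3(BJ)/def2-SVP in the gas phase. The next single point comes out as a -45.5 kcal/mol reaction energy in electronic energy between the separate, relaxed molecules of the two sides at B3LYP/6-31G(d)//B3LYP-D3(BJ)/def2-SVP in the gas phase. For the remaining level the calculation finds a -42.1 kcal/mol reaction energy in electronic energy between the separate, relaxed molecules of the two sides at B3LYP/def2-SVP//B3LYP-D3(BJ)/def2-SVP in the gas phase. Outside that comparison, ωB97M-V/def2-TZVP, which benchmarks usually find more accurate, gives this step a reaction energy of -55.9 kcal/mol on the same geometries. ωB97M-V/def2-TZVP also gives this step a barrier of 11.0 kcal/mol, though it may overshoot there.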